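`c1(-c2[cH:8][c:9]3[c:3](-[c:6]4[cH:2]ccc[c:5]4[O:7]C)[n:1]c(=O)[nH]c3cc2)cc[nH]n1`

The groups next to the bond C6-C3 open the reading of this structure: `c1(-c2[cH:8][c:9]3[c:3](-[c:6]4[cH:2]ccc[c:5]4[O:7]C)[n:1]c(=O)[nH]c3cc2)cc[nH]n1`. Around C6-C3, C9 belongs to a fused ring, N1 is bare, C5 bears a methoxy group and C2 bears a hydrogen. No bond forms or breaks: this is a turn around the bond linking two aromatic rings, through the plane. The benzene ring bearing the methoxy group turns about C6-C3 against the fused bicyclic core, whose far ring carries a pyrazole. The origin of both geometries and energies is OrbMol v2, a neural network potential.

The forecaster read the drawing as a biaryl held back by the peri hydrogen H8, with the bare N1 flanking C3 opposite the ring-fusion carbon C9. The forecaster judged that the aryl ring began well out of plane, as conjugation across C6-C3 seemed weak beside the clash of the ortho groups with H8, and the open side at N1 seemed to allow a twist somewhat short of perpendicular. In the flat form, the forecaster reasoned, H2 on C2 was driven into H8, and this was taken as the main cost, much as in planarising a phenylnaphthalene. On the other side O7 faced N1, and the forecaster counted the opposed lone pairs as an electrostatic penalty with no hydrogen on N1 to soften it, though the small nitrogen kept the steric part modest. Relief was pictured in a splayed exocyclic bond, with C3 and C6 bent out of plane and the methoxy methyl turned away. This passage was judged the cheaper of the pair, as the oxygen avoided the peri hydrogen, and the conjugation regained in the flat form was thought to return little. On these grounds the forecaster committed to a single figure for the barrier.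

At the transition state C5 faces N1 and C2 faces C9. The twist about C6-C3 is about 55° before the turn, 17° at the saddle point and about 75° after the turn. For the twist at the start the forecast came to 62°, about 7° too wide. Where C5 passes N1, O7···N1 closes to 2.52 Å at the saddle, and where C2 passes C9, H2···H8 closes to 1.69 Å at the saddle point. C6-C3 passes from 1.49 Å through 1.50 Å at the saddle point to 1.49 Å. At the saddle point the angle C5-C6-C3 comes to 121°; it is 122° before the turn and 120° after the turn. At the saddle point the torsion C5-C6-C3-C9 comes to 159°.

Values are gas-phase electronic energy, counted from the first minimum, except where stated. The path crosses a barrier of 16.3 kcal/mol in electronic energy. The path was followed from one starting conformer. The guess for the barrier in electronic energy, 14.0 kcal/mol, proved 2.3 kcal/mol too low. The step ends 1.7 kcal/mol above its start in electronic energy. The saddle point also stands at 14.6 kcal/mol in electronic energy for the reverse step. The passage carries 17.4 kcal/mol as the free energy of activation at 298 K (low modes treated after Grimme). In free energy at 298 K the end lies at 1.1 kcal/mol against the start. The potential imitates ωB97M-V with def2-TZVPD. This account covers the single passage followed here. A second flat form, C5 beside C9, was left out.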